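Two bonds have to be made in `c1ccc([C:2]#[N+:3][CH2-:7])cc1.C1COC([C:9]#[CH:6])O1>>c1ccc([C:2]2=[N:3][CH2:7][C:9](C3OCCO3)=[CH:6]2)cc1`: C2-C6 and C7-C9. The step drawn here, read from left to right, is a 1,3-dipolar cycloaddition of a nitrile ylide to an alkyne.

What does the nitrile ylide bring to the step? In `[CH2-:7][N+:3]#[C:2]c1ccccc1` the atom C2 carries a phenyl ring and a triple bond to N3, and N3 bears the formal positive charge. On its other side N3 is bonded to C7, a methylene carbon with the formal negative charge. C2 and C7, the two ends of this three-atom chain, are the atoms that take up the new bonds.

What does the alkyne bring? In `[CH:6]#[C:9]C1OCCO1` the triple bond is C6-C9, at the end of the molecule. C6 carries one hydrogen. C9 carries a five-membered dioxolane ring, joined through the ring carbon that stands between the two oxygens.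

Which end meets which alkyne carbon? The phenyl-bearing C2 bonds to the hydrogen-bearing C6, and the methylene carbon C7 bonds to C9, the carbon with the dioxolane ring.

What is new in `[CH:6]1=[C:9](C2OCCO2)[CH2:7][N:3]=[C:2]1c1ccccc1`? A five-membered ring of C2, N3, C7, C9 and C6 has closed, and it holds two double bonds: one between C2 and N3, and C6-C9. The formal charges are gone.

Geometries from B3LYP-D3(BJ)/def2-SVP; on them electronic energies in the gas phase, barriers from the complex of the two partners. This step's barrier reads 8.5 kcal/mol at B3LYP/def2-SVP and 10.9 kcal/mol at B3LYP-D3(BJ)/def2-SVP, a move by +2.4 kcal/mol. Among the 61 steps of its class computed alike the median move is -1.7 kcal/mol; between -2.8 kcal/mol and +0.2 kcal/mol lie eight of ten: this step lies over the upper end of that span. In size the class's median move, -1.7 kcal/mol, stays under the allowance, so the allowance matters more; take the barrier at B3LYP/def2-SVP of a next step computed alike and add the median of its class; the barrier at B3LYP-D3(BJ)/def2-SVP should lie within 1.9 kcal/mol of that: eight of ten or more of the counted steps lay inside. Before anything is added, this step's two barriers stand 2.4 kcal/mol apart; adding the median gives 6.8 kcal/mol and leaves 4.1 kcal/mol: outside the allowance; on this step the median added makes the miss larger, not smaller. The 61 steps counted include this step.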